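Two separate ketenes. That is where I start, at the reactant end of the path. The small one is `C=[C:1]=[O:6]`. It has a methylene end on C1, and C1 is doubly bonded to O6. The other is `CC(C)(C)[CH:7]=[C:4]=O`. C7 carries one hydrogen and a tert-butyl group. C7 is doubly bonded to C4, and C4 holds its own oxygen.

Now I jump to what has to come out: `C=[C:1]1[O:6][C:4](=O)[C@@H:7]1C(C)(C)C`. I read the ring. The drawn ring has four members. It runs from C1 to O6, on to C4, on to C7, and back to C1. C1 keeps its methylene group outside the ring. C4 keeps its oxygen as a carbonyl group. C7 keeps its hydrogen and its tert-butyl group. The step drawn here, read from left to right, is a [2+2] cycloaddition of two ketenes to a 4-alkylidene beta-lactone (the diketene type).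

Which bonds change? I go through them one at a time. C7-C1 forms, joining the two carbon skeletons. C4-O6 forms, and that closes the ring. C7-C4 drops to a single bond. C1-O6 drops to a single bond. So the oxygen of the small ketene ends up in the ring, and the oxygen of the other stays outside it.

Some things stay open. How high is the barrier? Where on the path does the transition state lie? Do the two new bonds change together or one after the other? I settle the terms now. Charges are IAO charges and bond orders are Wiberg bond orders in the IAO basis. Energies are given in electronic energy at B3LYP-D3(BJ)/def2-SVP in the gas phase, unless something else is named, and a barrier is counted from the complex of the two partners.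

Then I walk forward from the reactant end. I look at two gaps: C7 to C1, and C4 to O6. 25% into the stretch of the path in which the bonds change, the electronic energy at B3LYP-D3(BJ)/def2-SVP in the gas phase stands at 19.9 kcal/mol above the complex of the two partners; C7-C1 is 2.07 Å long (bond order 0.29), C4-O6 is 2.50 Å long (0.05).

Next I go to the top of the climb. How high is it? The calculation finds a barrier of 24.3 kcal/mol in electronic energy above the complex of the two partners at B3LYP-D3(BJ)/def2-SVP in the gas phase. Beside it stands a barrier of 23.8 kcal/mol in electronic energy above the complex of the two partners at ωB97M-V/def2-TZVP//B3LYP-D3(BJ)/def2-SVP in the gas phase.

Where on the path is that top? The transition state lies at 42% of the stretch of the path in which the bonds change. How do I grade that position? Judged by how far the bond changes have come, the transition state is early. Which of the two new bonds has come further at that saddle point? At the transition state, C7-C1 is further along than C4-O6. And the two new bonds, together or one after the other? Along the path C4-O6 lags behind C7-C1.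

I move on past the top. The same two gaps are what I look at, C7 to C1 and C4 to O6, now with the ring in view. 74% into the stretch of the path in which the bonds change, the electronic energy at B3LYP-D3(BJ)/def2-SVP in the gas phase stands at 8.6 kcal/mol above the complex of the two partners; C7-C1 is 1.56 Å long (bond order 0.90), C4-O6 is 1.83 Å long (0.57). The point at 74% of that stretch is not the path's end: its energy stands 34.2 kcal/mol above the minimum at the product end of the path. The step has a reaction energy of -25.6 kcal/mol in electronic energy between the minima at the two ends of the path at B3LYP-D3(BJ)/def2-SVP in the gas phase.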